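Reading the drawn step: `C[c:9]1[n:4][n:6][cH:7][n:8][n:1]1.CS[CH:11]=[CH2:3]>>CS[C@H:11]1[C@:9]2(C)[N:4]=[N:6][C@@H:7]([N:8]=[N:1]2)[CH2:3]1`. The azine is a six-membered ring with four nitrogens. C9 carries a methyl group and C7 carries a hydrogen, and each of these two carbons has two ring nitrogens as neighbours. On the alkene, C11 carries the methylthio group and C3 is a methylene end. C9-C11 and C7-C3 are the new bonds, C11-C3 drops to a single bond, and N4-N6 and N1-N8 are drawn as double bonds in the bridged product.

As drawn, from left to right, this step is a Diels-Alder reaction of an azine with an alkene.

There is one saddle point here. How high is it, and which number is "the barrier" once the kind of energy and the level are allowed to change?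

To fix a starting point, unless something else is named, an energy here is an electronic energy at ωB97M-V/def2-TZVP on geometries from B3LYP-D3(BJ)/def2-SVP in the gas phase, and a barrier is counted from the separated molecules. For this step the calculation finds a barrier in electronic energy above the separated molecules at ωB97M-V/def2-TZVP//B3LYP-D3(BJ)/def2-SVP in the gas phase that comes to 15.1 kcal/mol.

Now go along the kinds of energy, starting from that number. Next in line is a barrier in electronic energy with zero-point energy above the separated molecules at ωB97M-V/def2-TZVP//B3LYP-D3(BJ)/def2-SVP in the gas phase that comes to 17.1 kcal/mol. Then comes a barrier in enthalpy above the separated molecules at ωB97M-V/def2-TZVP//B3LYP-D3(BJ)/def2-SVP in the gas phase that comes to 16.1 kcal/mol. After that stands a barrier in free energy (harmonic, 1 atm) above the separated molecules at ωB97M-V/def2-TZVP//B3LYP-D3(BJ)/def2-SVP in the gas phase that comes to 31.9 kcal/mol. Going from electronic energy to free energy (harmonic, 1 atm) at B3LYP-D3(BJ)/def2-SVP in the gas phase raises the barrier, counted from the separated molecules, by 16.8 kcal/mol.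

The treatment of low modes after Grimme places each vibration's entropy between that of a harmonic oscillator and that of a free rotor, closer to the rotor the softer the vibration, and leaves zero-point energy and enthalpy harmonic. Applied to this saddle point, it brings a barrier in free energy (low modes after Grimme, 1 atm) above the separated molecules at ωB97M-V/def2-TZVP//B3LYP-D3(BJ)/def2-SVP in the gas phase that comes to 31.4 kcal/mol.

Final switch: the standard state. Here the calculation arrives at a barrier in free energy (harmonic, 1 M) above the separated molecules at ωB97M-V/def2-TZVP//B3LYP-D3(BJ)/def2-SVP in the gas phase that comes to 30.0 kcal/mol. With the low modes treated as above, the figure is a barrier in free energy (low modes after Grimme, 1 M) above the separated molecules at ωB97M-V/def2-TZVP//B3LYP-D3(BJ)/def2-SVP in the gas phase that comes to 29.5 kcal/mol.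

Now the level of theory, with the structures held fixed. Keeping the structures of the saddle point and of the minima on both sides as B3LYP-D3(BJ)/def2-SVP gave them, the barrier in electronic energy above the separated molecules in the gas phase is 8.7 kcal/mol at B3LYP-D3(BJ)/def2-SVP, 12.9 kcal/mol at B3LYP-D3(BJ)/def2-TZVP, 5.3 kcal/mol at PBE0-D3(BJ)/def2-SVP, 12.9 kcal/mol at ωB97X-D/def2-SVP and 15.1 kcal/mol at ωB97M-V/def2-TZVP.

Each other entry can be read against the first one. Set against B3LYP-D3(BJ)/def2-SVP, B3LYP-D3(BJ)/def2-TZVP//B3LYP-D3(BJ)/def2-SVP raises the barrier, counted from the separated molecules, by 4.2 kcal/mol, both in electronic energy in the gas phase. In the next comparison, set against B3LYP-D3(BJ)/def2-SVP, ωB97X-D/def2-SVP//B3LYP-D3(BJ)/def2-SVP raises the barrier, counted from the separated molecules, by 4.2 kcal/mol, both in electronic energy in the gas phase. In the third comparison, set against B3LYP-D3(BJ)/def2-SVP, PBE0-D3(BJ)/def2-SVP//B3LYP-D3(BJ)/def2-SVP lowers the barrier, counted from the separated molecules, by 3.4 kcal/mol, both in electronic energy in the gas phase.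

Where the step leads: the bridged product `CS[C@@H]1C[C@H]2N=N[C@]1(C)N=N2` comes with a -17.0 kcal/mol reaction energy in electronic energy between the minima at the two ends of the path at ωB97M-V/def2-TZVP//B3LYP-D3(BJ)/def2-SVP in the gas phase. Beside it stands a -11.7 kcal/mol reaction energy in electronic energy between the minima at the two ends of the path at B3LYP-D3(BJ)/def2-SVP in the gas phase.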